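Start with the groups that you can read off this drawing: `COC(=O)[C@]1(SC)C[C@@:3]2(C)[N:7]=[N:6][C@@H:8]1[N:5]=[N:2]2>>COC(=O)[C@]1(SC)C[C:3](C)=[N:7][N:6]=[CH:8]1.[N:5]#[N:2]`. As drawn, from left to right, this step is a retro-Diels-Alder loss of dinitrogen from the bicyclic adduct of an azine and an alkene. What sits on the reacting atoms? C3 carries a methyl group and C8 carries a single hydrogen, and these two carbons are the bridgeheads of the reactant `COC(=O)[C@]1(SC)C[C@:3]2(C)[N:2]=[N:5][C@H:8]1[N:6]=[N:7]2`. What stands next to them? A methylene group joins C3 to a ring carbon bearing a methyl ester group and a methylsulfanyl group, and that same ring carbon is bonded directly to C8. How are the two bridgeheads linked? You count three bridges of two atoms each: the two carbons just named, the pair N6 and N7 with a double bond between them, and the pair N2 and N5, also joined by a double bond. N2 is bonded to C3, N5 to C8, N7 to C3 and N6 to C8. Which bonds must break? C3-N2 breaks and N5-C8 breaks, and the pair N2 and N5 leaves as dinitrogen `[N:5]#[N:2]`, in which N2-N5 is a triple bond. What is new in the other product, `COC(=O)[C@@]1(SC)[CH:8]=[N:6][N:7]=[C:3](C)C1`? Its six-membered ring holds C3, N7, N6 and C8 in a row. C3-N7 rises to a double bond, with the methyl group on C3, and C8-N6 rises to a double bond, with the hydrogen on C8, while N6-N7 drops to a single bond. Gas phase, electronic energies, barriers from the reactant at its lowest located minimum; the geometries come from B3LYP-D3(BJ)/def2-SVP. 9.0 kcal/mol at B3LYP/def2-SVP, 8.8 kcal/mol at B3LYP-D3(BJ)/def2-SVP: this step's barrier moves by -0.2 kcal/mol between the two. Eight of ten of the 376 steps of its class computed alike show a move between +0.1 kcal/mol and +0.6 kcal/mol, with a median of +0.3 kcal/mol: this step lies under the lower end of that span. The class's median move is small, +0.3 kcal/mol, so it is the allowance that counts; for a next step of this class computed alike, add the class's median to its barrier at B3LYP/def2-SVP and allow 0.3 kcal/mol either way for the barrier at B3LYP-D3(BJ)/def2-SVP: of the steps counted, eight of ten or more bear that out. With nothing added this step's barriers at B3LYP/def2-SVP and at B3LYP-D3(BJ)/def2-SVP lie 0.2 kcal/mol apart; adding the median gives 9.3 kcal/mol and leaves 0.5 kcal/mol: outside the allowance; for this one step adding the median widens the miss. This step is itself among the 376 steps counted.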